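`FC(F)/[CH:2]=[CH:7]/[O:4][CH2:8][CH:3]=[CH2:9]`

Two bonds define this step: C2-C9 forms and O4-C8 breaks. In the reactant `FC(F)/[CH:2]=[CH:7]/[O:4][CH2:8][CH:3]=[CH2:9]`, O4 links the vinyl carbon C7 to the allylic methylene C8, and C2, the other vinyl carbon, carries the difluoromethyl group. C9 is the terminal methylene of the allyl unit. In the product `FC(F)[C@H:2]([CH2:9][CH:3]=[CH2:8])[CH:7]=[O:4]`, C2 is bonded to C9 and has become a stereocentre. C7-O4 rises to a double bond, giving an aldehyde, and C8-C3 rises to a double bond. C2-C7 drops to a single bond, and C3-C9 drops to a single bond. The whole change reads `FC(F)/[CH:2]=[CH:7]/[O:4][CH2:8][CH:3]=[CH2:9]>>FC(F)[C@H:2]([CH2:9][CH:3]=[CH2:8])[CH:7]=[O:4]`.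

At the saddle point the reacting atoms C2, C7, O4, C8, C3 and C9 form a ring of six atoms, in a chair shape. The saddle point and the minima on both sides were optimised at B3LYP-D3(BJ)/def2-SVP in the gas phase; each further level is a single point on those geometries.

How high is the barrier, and how does the number differ from one level to another? The convention comes before any energy: barriers are counted from the reactant at its lowest located minimum; unless something else is named they are given in electronic energy, in the gas phase, at B3LYP-D3(BJ)/def2-SVP. For the rearrangement the calculation finds a barrier in electronic energy above the reactant at its lowest located minimum at B3LYP-D3(BJ)/def2-SVP in the gas phase that comes to 26.7 kcal/mol. Alongside it stands a reaction energy of -17.0 kcal/mol in electronic energy between the separate, relaxed molecules of the two sides at B3LYP-D3(BJ)/def2-SVP in the gas phase.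

What does the related level with the other basis set give? The single points yield a barrier in electronic energy above the reactant at its lowest located minimum at B3LYP/6-31G(d)//B3LYP-D3(BJ)/def2-SVP in the gas phase that comes to 28.5 kcal/mol. As for the shift, set against B3LYP-D3(BJ)/def2-SVP, B3LYP/6-31G(d)//B3LYP-D3(BJ)/def2-SVP raises the barrier, counted from the reactant at its lowest located minimum, by 1.8 kcal/mol, both in electronic energy in the gas phase. The two sides are separated here by a reaction energy of -15.3 kcal/mol in electronic energy between the separate, relaxed molecules of the two sides at B3LYP/6-31G(d)//B3LYP-D3(BJ)/def2-SVP in the gas phase.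

And the third level? On the same structures the computed result is a barrier in electronic energy above the reactant at its lowest located minimum at ωB97M-V/def2-TZVP//B3LYP-D3(BJ)/def2-SVP in the gas phase that comes to 33.0 kcal/mol. The accompanying quantity is a reaction energy of -16.2 kcal/mol in electronic energy between the separate, relaxed molecules of the two sides at ωB97M-V/def2-TZVP//B3LYP-D3(BJ)/def2-SVP in the gas phase. For the barrier, set against B3LYP-D3(BJ)/def2-SVP, ωB97M-V/def2-TZVP//B3LYP-D3(BJ)/def2-SVP raises the barrier, counted from the reactant at its lowest located minimum, by 6.3 kcal/mol, both in electronic energy in the gas phase.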